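Student: If I only have the drawn structures of `CNCC(C)C#N` and `[C-]#[N+]C(C)CNC`, how high is the barrier between them, and what does the transition state look like?

Tutor: Let us begin with somebody who had exactly that much to go on. The forecaster pictured the alkyl carbon sliding across the cyano group while the triple bond stays whole. It reasoned that the migrating carbon would bridge the cyano group side-on at the saddle point, roughly as distant from the one end as from the other. The forecaster therefore expected the two changing bonds to have the same length there. On the barrier, the forecaster argued that the cyano group would have to be partly detached. It thought that the alkyl carbon would take on cationic character and the cyano group anionic character, and that neither charge would be stabilised much. The forecaster assumed that the methyl group and the aminomethyl group on that carbon would ease the positive charge somewhat. It judged that the amine nitrogen would matter hardly at all. On the position of the saddle point, the forecaster reasoned that a product lying above the reactant should push it past the midpoint, so the forecaster expected a late transition state.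

Now to the molecule itself. The labelled reaction is `CNC[CH:1](C)[C:6]#[N:9]>>CNC[CH:1](C)[N+:9]#[C-:6]`. C1 carries a methyl group, a methylene group that leads on to the methylamino nitrogen, and the cyano group. In the nitrile, C1 is attached to the cyano carbon C6; in the isonitrile it is attached to N9. Two bonds are at stake: C1-C6 breaks and C1-N9 forms. The triple bond between C6 and N9 is drawn on both sides of the arrow. As for the course of the change, the path runs in one stage.

Take the geometry bond by bond. The old bond starts with C1-C6 at 1.47 Å at the reactant end of the path, and the optimised saddle point has C1-C6 at 1.89 Å at the transition state. The forecast of 1.85 Å for C1-C6 was 0.04 Å too short, which counts as a hit. The new bond shows C1-N9 at 1.88 Å, on its way to C1-N9 at 1.43 Å at the product end of the path. For this second distance, the blind forecast of 1.85 Å for C1-N9 at the transition state was 0.03 Å too short, which counts as a hit.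

Lengths alone do not tell you how much bonding is left, and for that we need a convention: by bond order is meant the Wiberg bond order in the IAO basis, by charge the IAO charge, at B3LYP-D3(BJ)/def2-SVP. The saddle point then has a C1-C6 bond order of 0.44 at the transition state and a C1-N9 bond order of 0.44. Counted as progress, C1-C6 has made 59% of its change in bond order, and C1-N9 has made 44% of its change in bond order. For the pair, the two forming and breaking bonds have made 51% of their change in bond order on average. On the place of the saddle point along the path, the blind forecast that the transition state would be late does not hold: the transition state is central.

You can also follow the charges on the three reacting atoms. For the alkyl carbon the calculation has -0.14 e on C1 at the reactant end of the path and 0.02 e on C1 at the transition state. The cyano carbon carries 0.12 e on C6 at the reactant end of the path and -0.11 e on C6 at the transition state. The nitrogen holds -0.24 e on N9 at the reactant end of the path and -0.24 e on N9 at the transition state.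

That leaves the energies, and a word on how they are counted: unless something else is named, an energy here is an electronic energy at ωB97M-V/def2-TZVP on geometries from B3LYP-D3(BJ)/def2-SVP in the gas phase, and a barrier is counted from the minimum at the reactant end of the path. Between nitrile and isonitrile the calculation finds a reaction energy of 18.5 kcal/mol in electronic energy between the minima at the two ends of the path at ωB97M-V/def2-TZVP//B3LYP-D3(BJ)/def2-SVP in the gas phase. The climb to the saddle point was evaluated with three functionals on the same geometries. One gives a barrier in electronic energy above the minimum at the reactant end of the path at B3LYP-D3(BJ)/def2-SVP in the gas phase that comes to 60.2 kcal/mol. Another gives a barrier in electronic energy above the minimum at the reactant end of the path at M06-2X/def2-TZVP//B3LYP-D3(BJ)/def2-SVP in the gas phase that comes to 56.3 kcal/mol. The third, the one to set against your question, gives a barrier in electronic energy above the minimum at the reactant end of the path at ωB97M-V/def2-TZVP//B3LYP-D3(BJ)/def2-SVP in the gas phase that comes to 55.5 kcal/mol. Here the blind forecast of 42.0 kcal/mol for the barrier in electronic energy above the minimum at the reactant end of the path at ωB97M-V/def2-TZVP//B3LYP-D3(BJ)/def2-SVP in the gas phase was 13.5 kcal/mol too low.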